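Question: how high is the barrier of the step `COC(=O)c1ccc(/[CH:2]=[CH:1]/[CH2:9][B:6](Cl)Cl)cc1>>COC(=O)c1ccc([C@H:2]([CH:1]=[CH2:9])[B:6](Cl)Cl)cc1`, and what does that number depend on?

In the reactant, C2 carries the aryl ring with its para ester group, C1 links it to C9, and C9 is the methylene end that bears boron B6 with its two chlorines. In the product, B6 sits on C2, next to the aryl ring, and C9 is the end of a vinyl group. So B6-C2 forms, B6-C9 breaks, C1-C2 drops to a single bond and C9-C1 rises to a double bond. The step drawn here, read from left to right, is a 1,3-borotropic shift of an allylboron compound.

The forecaster reasoned that boron with two chlorines would be a strong Lewis acid with an accessible empty orbital. It reasoned that this orbital would make the walk of boron from C9 to C2 relatively easy. The aryl ring on C2 should stabilise positive character at that carbon, though the para ester group should dampen that help. The forecaster concluded that the barrier should lie below those of typical bond-breaking steps. The forecaster judged that the product would give up the conjugation of the alkene with the ring. The step should therefore be mildly uphill.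

For the numbers, the level is ωB97M-V/def2-TZVP//B3LYP-D3(BJ)/def2-SVP in the gas phase and the energies are given in electronic energy, unless something else is named; a barrier is counted from the reactant at its lowest located minimum. The saddle point of this step carries a barrier in electronic energy above the reactant at its lowest located minimum at ωB97M-V/def2-TZVP//B3LYP-D3(BJ)/def2-SVP in the gas phase that comes to 22.4 kcal/mol. The blind forecast of 16.0 kcal/mol for the barrier in electronic energy above the reactant at its lowest located minimum at ωB97M-V/def2-TZVP//B3LYP-D3(BJ)/def2-SVP in the gas phase came out 6.4 kcal/mol too low.

The answer now goes through the kinds of energy. With zero-point energy included, the step has a barrier in electronic energy with zero-point energy above the reactant at its lowest located minimum at ωB97M-V/def2-TZVP//B3LYP-D3(BJ)/def2-SVP in the gas phase that comes to 22.0 kcal/mol. Going from electronic energy to electronic energy with zero-point energy at B3LYP-D3(BJ)/def2-SVP in the gas phase moves the barrier, counted from the reactant at its lowest located minimum, by 0.4 kcal/mol, which counts as about the same. Enthalpy comes next, with a barrier in enthalpy above the reactant at its lowest located minimum at ωB97M-V/def2-TZVP//B3LYP-D3(BJ)/def2-SVP in the gas phase that comes to 21.4 kcal/mol. The free energy of activation is the difference in Gibbs free energy between the saddle point and the starting minimum. For this step the calculation reports a barrier in free energy (harmonic, 1 atm) above the reactant at its lowest located minimum at ωB97M-V/def2-TZVP//B3LYP-D3(BJ)/def2-SVP in the gas phase that comes to 24.4 kcal/mol. Going from electronic energy to free energy (harmonic, 1 atm) at B3LYP-D3(BJ)/def2-SVP in the gas phase raises the barrier, counted from the reactant at its lowest located minimum, by 2.0 kcal/mol. The treatment of the low modes enters in a barrier in free energy (low modes after Grimme, 1 atm) above the reactant at its lowest located minimum at ωB97M-V/def2-TZVP//B3LYP-D3(BJ)/def2-SVP in the gas phase that comes to 23.2 kcal/mol. Going from electronic energy to free energy (low modes after Grimme, 1 atm) at B3LYP-D3(BJ)/def2-SVP in the gas phase moves the barrier, counted from the reactant at its lowest located minimum, by 0.8 kcal/mol, which counts as about the same. Changing the standard state brings a barrier in free energy (harmonic, 1 M) above the reactant at its lowest located minimum at ωB97M-V/def2-TZVP//B3LYP-D3(BJ)/def2-SVP in the gas phase that comes to 24.4 kcal/mol. With the low-mode treatment kept, the same change brings a barrier in free energy (low modes after Grimme, 1 M) above the reactant at its lowest located minimum at ωB97M-V/def2-TZVP//B3LYP-D3(BJ)/def2-SVP in the gas phase that comes to 23.2 kcal/mol.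

The count has a second possible start, and from that one the step shows a barrier in electronic energy above the minimum at the reactant end of the path at ωB97M-V/def2-TZVP//B3LYP-D3(BJ)/def2-SVP in the gas phase that comes to 22.4 kcal/mol.

The last question is where the step leads. The path ends with a 4.5 kcal/mol reaction energy in electronic energy between the minima at the two ends of the path at ωB97M-V/def2-TZVP//B3LYP-D3(BJ)/def2-SVP in the gas phase. The method used for the geometries has a 6.2 kcal/mol reaction energy in electronic energy between the minima at the two ends of the path at B3LYP-D3(BJ)/def2-SVP in the gas phase. The two sides show a 4.5 kcal/mol reaction energy in electronic energy between the separate, relaxed molecules of the two sides at ωB97M-V/def2-TZVP//B3LYP-D3(BJ)/def2-SVP in the gas phase. The blind forecast of 3.0 kcal/mol for the reaction energy in electronic energy between the separate, relaxed molecules of the two sides at ωB97M-V/def2-TZVP//B3LYP-D3(BJ)/def2-SVP in the gas phase came out 1.5 kcal/mol too low, which counts as a hit.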